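`[CH4:3].N/[C:6]([C-:5]=[NH2+:7])=[N:4]\O`

To the forecaster, the species drawn with a negative carbon at C5 beside a positively charged N7 was a carbene in disguise. The forecaster reasoned that the amino nitrogen on C5 and the nitrogen-bearing carbon C6 would steady this carbene and leave it reluctant toward a saturated carbon-hydrogen bond. It reasoned further that the empty orbital at C5 should already be occupied in part by donation from nitrogen. The forecaster thought that methane would offer the stiffest bond of its kind and would give no support to charge developing at C3. From these two reluctances it expected a high barrier. On the look of the saddle point, the forecaster argued that the hydrogen would have to travel to the remote N4, so that C3-H3 should be stretched substantially while C3-C5 would still be long. It therefore expected a late transition state, with a skeleton that should look like the product.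

What can be read off the drawn structures is the following. The reaction is `[CH4:3].N/[C:6]([C-:5]=[NH2+:7])=[N:4]\O>>N/[C:6](=[C:5](\[NH2:7])[CH3:3])[NH:4]O`, and partner A is `N/[C:6]([C-:5]=[NH2+:7])=[N:4]\O`, which bears N4, C5, C6 and N7, and partner B is `[CH4:3]`, which bears H3 and C3. C3-C5 forms and N4-H3 forms, while C3-H3 breaks. The methyl group ends on C5 and the hydrogen on N4, the nitrogen that carries the hydroxyl group; C6 lies between these two atoms. Five of the six named atoms, namely H3, C3, C5, C6 and N4, form the ring of the transition state, and N7 stands outside it. In the product `[CH3:3]/[C:5]([NH2:7])=[C:6](/N)[NH:4]O`, C6-C5 is drawn as a double bond, and both C5-N7 and N4-C6 are drawn as single bonds.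

The geometry comes before the energy. According to the calculation, the path runs in one stage. For the carbon-carbon contact, the optimised saddle point has C3-C5 measuring 2.16 Å at the transition state, against C3-C5 measuring 1.50 Å at the product end of the path. The blind forecast of 2.20 Å for C3-C5 at the transition state was 0.04 Å too long, which counts as a hit. The bond of methane that is given up starts with C3-H3 measuring 1.10 Å at the reactant end of the path, and the saddle point shows C3-H3 measuring 1.37 Å at the transition state. As to this second distance, the forecast of 1.38 Å for C3-H3 was 0.01 Å too long, which counts as a hit. The hydrogen's new contact completes the set, with N4-H3 measuring 1.29 Å and N4-H3 measuring 1.02 Å at the product end of the path.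

How far the bonds have come is a question of bond order, and a convention is needed: by bond order is meant the Wiberg bond order in the IAO basis, by charge the IAO charge, at B3LYP-D3(BJ)/def2-SVP. On that scale C3-C5 has covered 38% of the way to its product bond order at the transition state, N4-H3 has covered 49% of the way to its product bond order and C3-H3 has covered 57% of the way to its product bond order. In the computed structure the three forming and breaking bonds have made 48% of their change in bond order on average. Regarding the position of the saddle point along the path, the blind forecast that the transition state would be late does not hold: the saddle point is central.

The height of the barrier remains. For the energies, the level is ωB97M-V/def2-TZVP//B3LYP-D3(BJ)/def2-SVP in the gas phase and the energies are given in electronic energy, unless something else is named; a barrier is counted from the separated molecules. At the level of the geometry, the 32.7 kcal/mol of electronic energy to distort partner A, the 31.7 kcal/mol of electronic energy to distort partner B and the electronic interaction energy of -15.3 kcal/mol between them add up to the barrier of 49.1 kcal/mol in electronic energy above the separated molecules at B3LYP-D3(BJ)/def2-SVP in the gas phase. In this partition the electronic distortion energy of partner A at B3LYP-D3(BJ)/def2-SVP in the gas phase, 32.7 kcal/mol, and that of partner B, 31.7 kcal/mol, are about the same. The single-point energy on the same geometry yields a barrier of 56.0 kcal/mol in electronic energy above the separated molecules at ωB97M-V/def2-TZVP//B3LYP-D3(BJ)/def2-SVP in the gas phase. The blind forecast of 38.0 kcal/mol for the barrier in electronic energy above the separated molecules at ωB97M-V/def2-TZVP//B3LYP-D3(BJ)/def2-SVP in the gas phase was 18.0 kcal/mol too low.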